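`C[N@+:2](c1ccc([N+](=O)[O-])cc1)([CH2:3][C:1]#[CH:6])[O-:8]`

C6-O8 has to be made and C3-N2 has to be broken in `C[N@+:2](c1ccc([N+](=O)[O-])cc1)([CH2:3][C:1]#[CH:6])[O-:8]>>C[N:2](c1ccc([N+](=O)[O-])cc1)[O:8][CH:6]=[C:1]=[CH2:3]`. As drawn, from left to right, this step is a [2,3] shift of propargylamine N-oxides to O-allenyl hydroxylamines.

The reactant is a tertiary amine oxide. N2 carries a formal plus charge and four substituents: O8, which carries the formal minus charge; a methyl group; a benzene ring with a nitro group in the para position; and the propargyl chain. That chain starts at C3, a methylene carbon bonded to N2. C3 is bonded to C1, and C1 is joined by a triple bond to C6, the terminal alkyne carbon, which bears one hydrogen. Trace the atoms with a pencil and they run O8, N2, C3, C1, C6, with the oxygen at one end of that line and the alkyne terminus at the other.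

C3-N2 breaks, and that takes the chain off nitrogen. C6-O8 forms, and that puts the chain on oxygen through its other end. C1-C3 rises to a double bond. C6-C1, a triple bond in the reactant, is a double bond in the product.

The product is a hydroxylamine with an allene on its oxygen. The formal charges on N2 and O8 are gone, C6 bears O8 and its hydrogen, C1 carries two double bonds, and C3 is a terminal methylene carbon.

Both barriers count from the reactant at its lowest located minimum, at B3LYP-D3(BJ)/def2-SVP, with geometries and harmonic frequencies of that level, as an ideal gas at 298.15 K and 1 atm; in this class one molecule passes through the saddle point. To the electronic barrier are added the changes in zero-point energy and thermal enthalpy and the entropy term, which is minus the temperature times the change in entropy. This step has an electronic barrier of 11.9 kcal/mol; in free energy it stands at 9.8 kcal/mol: a correction of -2.1 kcal/mol. The entropy term alone comes to -0.5 kcal/mol: a single molecule keeps its translation and nearly all its rotation on the way to the saddle point. In the 36 steps counted for this class the median correction is -1.8 kcal/mol, four in five from -2.1 kcal/mol to -0.8 kcal/mol; this step's correction lies at the lower end of that range. A margin of 1.0 kcal/mol around the electronic barrier less 1.8 kcal/mol took in at least four in five of these steps: keep it for a further step. Checked on this step itself: 10.1 kcal/mol from the rule, 9.8 kcal/mol from the calculation, a distance of 0.3 kcal/mol, inside the margin. With the geometries unchanged, a better level, ωB97M-V/def2-TZVP, gives this step an electronic barrier of 21.5 kcal/mol.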